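Which bonds have to change in `C[C:1](=[CH2:4])[C-:6](c1ccccc1F)[N+:8](C)=[CH2:9]>>C[C:1]1=[C:6](c2ccccc2F)[N:8](C)[CH2:9][CH2:4]1`? One bond forms, C9-C4, and none of the drawn bonds breaks. C6-C1 rises to a double bond, N8-C9 drops to a single bond, and C1-C4 drops to a single bond. The formal charges drawn on C6 and N8 are gone on the right-hand side. The product holds a five-membered ring.

The step drawn here, read from left to right, is a 1,5-electrocyclisation of a C-vinyl azomethine ylide.

What has to be known before anyone quotes a barrier for this step? How high is the saddle point, in which kind of energy, and counted from which minimum? Does the answer move when the kind of energy changes, and how far? These questions need a convention, and it comes before any figure: the level is ωB97M-V/def2-TZVP//B3LYP-D3(BJ)/def2-SVP in the gas phase, the energies are given in electronic energy and a barrier is counted from the reactant at its lowest located minimum, unless something else is named.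

For this saddle point the calculation gives an 8.9 kcal/mol barrier in electronic energy above the reactant at its lowest located minimum at ωB97M-V/def2-TZVP//B3LYP-D3(BJ)/def2-SVP in the gas phase. That figure is bare electronic energy. What happens once the vibrations of the molecule enter? Zero-point energy is the vibrational energy that a molecule keeps even in its lowest vibrational state. With that term included, the step faces an 8.7 kcal/mol barrier in electronic energy with zero-point energy above the reactant at its lowest located minimum at ωB97M-V/def2-TZVP//B3LYP-D3(BJ)/def2-SVP in the gas phase.

Enthalpy is the next kind to test, and here the step shows an 8.5 kcal/mol barrier in enthalpy above the reactant at its lowest located minimum at ωB97M-V/def2-TZVP//B3LYP-D3(BJ)/def2-SVP in the gas phase. How far does that swap move the count? The barrier, counted from the reactant at its lowest located minimum, moves by 0.4 kcal/mol when enthalpy takes the place of electronic energy at B3LYP-D3(BJ)/def2-SVP in the gas phase: the two values count as about the same.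

Free energy comes next, where the calculation reports an 8.3 kcal/mol barrier in free energy (harmonic, 1 atm) above the reactant at its lowest located minimum at ωB97M-V/def2-TZVP//B3LYP-D3(BJ)/def2-SVP in the gas phase. Does the handling of the low modes matter? Treated after Grimme, they give an 8.6 kcal/mol barrier in free energy (low modes after Grimme, 1 atm) above the reactant at its lowest located minimum at ωB97M-V/def2-TZVP//B3LYP-D3(BJ)/def2-SVP in the gas phase.

And the standard state? With the other standard state, the harmonic treatment comes out as an 8.3 kcal/mol barrier in free energy (harmonic, 1 M) above the reactant at its lowest located minimum at ωB97M-V/def2-TZVP//B3LYP-D3(BJ)/def2-SVP in the gas phase. The Grimme treatment there comes out as an 8.6 kcal/mol barrier in free energy (low modes after Grimme, 1 M) above the reactant at its lowest located minimum at ωB97M-V/def2-TZVP//B3LYP-D3(BJ)/def2-SVP in the gas phase.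

One question remains: from where is the barrier counted? Every value so far starts from the zero named at the outset. The reactant end of the path is a minimum of its own, and counting from it gives a 7.6 kcal/mol barrier in electronic energy above the minimum at the reactant end of the path at ωB97M-V/def2-TZVP//B3LYP-D3(BJ)/def2-SVP in the gas phase.

Where does the step lead? The step ends with a -51.2 kcal/mol reaction energy in electronic energy between the minima at the two ends of the path at ωB97M-V/def2-TZVP//B3LYP-D3(BJ)/def2-SVP in the gas phase. The same path shows a -45.2 kcal/mol reaction energy in electronic energy between the minima at the two ends of the path at B3LYP-D3(BJ)/def2-SVP in the gas phase.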